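`N#CC[C:4]#[N+:5][S-:8].C1C[C:1](=[O:3])CCO1`

The drawing has a cyanomethyl group on the nitrile carbon C4 of one molecule, and a six-membered ring around the carbonyl carbon C1 of the other: `N#CC[C:4]#[N+:5][S-:8].C1C[C:1](=[O:3])CCO1>>N#CC[C:4]1=[N:5][S:8][O:3][C:1]12CCOCC2`.

The step drawn here, read from left to right, is a 1,3-dipolar cycloaddition of a nitrile sulfide to a carbonyl group. This way round is one of two ways in which these two partners could add; calculation alone does not settle which way such partners take in an experiment.

What are the two molecules on the left? `N#CC[C:4]#[N+:5][S-:8]` is an open chain that runs from a cyano group through a methylene to C4, which is triply bonded to N5; N5 is bonded in turn to the terminal sulfur S8. N5 carries a positive formal charge and S8 a negative one. `[O:3]=[C:1]1CCOCC1` is a ring of five carbons and one ether oxygen, and that oxygen stands opposite C1, the carbon of the carbonyl group with O3.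

What stands on the right? `N#CC[C:4]1=[N:5][S:8][O:3][C:1]12CCOCC2` is a single molecule with a new five-membered ring made up of C4, N5, S8, O3 and C1. C1 is a spiro atom, shared by this ring and the six-membered ring.

Which bonds are new? Two bonds form: C4-C1 joins the two carbons, and S8-O3 joins the sulfur to the carbonyl oxygen.

Which bonds are gone? No pair of atoms bonded on the left is parted on the right. C1-O3 drops to a single bond, and C4-N5 is drawn triple on the left and double on the right. The product is drawn neutral at N5 and at S8.

In this class two molecules become one; the geometries, the harmonic frequencies and the energies all come from one level, B3LYP-D3(BJ)/def2-SVP in the gas phase; both reaction energies are differences between the separate, relaxed molecules of the two sides, product side less reactant side; each species counts as an ideal gas at 1 atm, 298.15 K. In electronic energy the reaction energy is -20.3 kcal/mol, in free energy -2.4 kcal/mol: this step's correction comes to +17.9 kcal/mol. The entropy term alone comes to +15.8 kcal/mol: the product is one molecule where two moved and turned freely, and that motion is now vibration; the rest of the correction, +2.1 kcal/mol, is zero-point energy and thermal enthalpy. Over 22,021 computed steps of every class in which two molecules become one (up to 28 non-hydrogen atoms), around a median of +18.1 kcal/mol, four in five of the corrections lie from +16.1 kcal/mol to +19.7 kcal/mol; a step of an unknown class can go by this: add 18.1 kcal/mol to its electronic reaction energy, give or take 2.0 kcal/mol. The margin is too narrow for some kinds of joining, though, whose correction is only about 15 kcal/mol. The 63 steps counted for this class have their median correction at +17.1 kcal/mol, and four in five of the corrections lie between +15.7 kcal/mol and +18.1 kcal/mol; the step told here stands inside that range. The class's rule gives a further step's reaction energy in free energy as its electronic reaction energy plus 17.1 kcal/mol, give or take 1.4 kcal/mol (how far that range reaches from its median); both margins are on the correction between the two kinds of energy, neither on the level's own error. Here the rule by the count of molecules yields -2.2 kcal/mol and the calculation -2.4 kcal/mol: a gap of 0.2 kcal/mol, inside that rule's margin of 2.0 kcal/mol. The class's rule, worked likewise: -20.3 kcal/mol plus 17.1 kcal/mol gives -3.2 kcal/mol, 0.8 kcal/mol from the computed -2.4 kcal/mol, inside the class's margin of 1.4 kcal/mol; the nearer estimate is the coarser one. For steps of this kind the more reliable ωB97M-V/def2-TZVP puts the electronic reaction energy about 10 kcal/mol lower than B3LYP-D3(BJ)/def2-SVP does, which would make it about -30 kcal/mol for this step.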